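Could you walk me through what happens in this reaction, `[H]/N=C/[CH:2]=[N:7]/[H].C[C:4]1([CH3:8])C[CH2:3]1>>[H]/N=C/[CH:2]([NH2:7])[CH2:3]C[C:4](C)=[CH2:8]`?

Gladly, and let us begin at the reactant end, with nothing but the two structures in front of us. One partner is `[H]/N=C/[CH:2]=[N:7]/[H]`: a chain of two carbons, each carrying a doubly bonded nitrogen, and each nitrogen carrying a hydrogen. The other is `C[C:4]1([CH3:8])C[CH2:3]1`: a ring of three carbons. One ring carbon, C4, bears two methyl groups, and C3 is a ring methylene. In the labels, C8 is one of those two methyl carbons and H8 is one of its hydrogens. On the other partner, C2 is a chain carbon and N7 is the nitrogen doubly bonded to it.

Now compare the two sides as drawn. C3-C2 forms, and H8-N7 forms as well: those are the two new bonds. C4-C3 breaks, which opens the ring, and C8-H8 breaks: those are the two bonds lost. C4-C8 rises to a double bond, and C2-N7 drops to a single bond. N7 ends up carrying two hydrogens, its own and the former H8. The unlabelled ring carbon remains joined to C3 and C4, now as part of an open chain, and the second methyl group stays on C4. The other carbon-nitrogen double bond is drawn the same on both sides. At the transition state, the reacting atoms C2, C3, C4, C8, H8 and N7 form a ring of six atoms.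

That leaves some things open. Where along the path does the transition state lie? How high is the barrier? And do the bonds change together or one after the other?

A word on terms: what follows is electronic energy at B3LYP-D3(BJ)/def2-SVP in the gas phase wherever nothing else is named, with each barrier counted from the complex of the two partners. In the same way, by bond order is meant the Wiberg bond order in the IAO basis, by charge the IAO charge.

Begin with the four bonds that form or break, and look at where their atoms stand. At 1% of the stretch of the path in which the bonds change the electronic energy at B3LYP-D3(BJ)/def2-SVP in the gas phase is 16.7 kcal/mol above the complex of the two partners, with C3-C2 at 2.57 Å (bond order 0.03), H8-N7 at 1.85 Å (0.06), C4-C3 at 1.60 Å (0.92), C8-H8 at 1.09 Å (0.89).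

Next, look for the top of the climb. The transition state comes at 43% of the stretch of the path in which the bonds change, and judged by how far the bond changes have come, the transition state is central. The saddle point carries a barrier in electronic energy above the complex of the two partners at B3LYP-D3(BJ)/def2-SVP in the gas phase that comes to 54.5 kcal/mol. Right beside it stands a barrier in electronic energy above the complex of the two partners at ωB97M-V/def2-TZVP//B3LYP-D3(BJ)/def2-SVP in the gas phase that comes to 64.9 kcal/mol.

What about the sequence of the bond changes? Along the path the bonds change in one stage. Each of the four bonds can be placed on one common scale. On the hydrogen's side, C8-H8 is half changed at 41% of the stretch of the path in which the bonds change, and H8-N7 is half changed at 42% of that stretch. On the carbon side, C4-C3 is half changed at 43% of that stretch, and C3-C2 is half changed at 53% of that stretch. Now compare the new carbon-carbon bond with the two bonds to the moving hydrogen. At the transition state, H8-N7 is further along than C3-C2, and at the transition state, C8-H8 is further along than C3-C2. C8-H8 and H8-N7 are about equally far along at the transition state.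

Now go on past the saddle point and look at the same four bonds again. At 75% of the stretch of the path in which the bonds change the electronic energy at B3LYP-D3(BJ)/def2-SVP in the gas phase is 33.3 kcal/mol above the complex of the two partners, with C3-C2 at 2.18 Å (bond order 0.70), H8-N7 at 1.03 Å (0.86), C4-C3 at 2.27 Å (0.07), C8-H8 at 1.92 Å (0.05). The point at 75% of that stretch is not the path's end: its energy stands 53.7 kcal/mol above the minimum at the product end of the path. The whole step has a reaction energy in electronic energy between the minima at the two ends of the path at B3LYP-D3(BJ)/def2-SVP in the gas phase that comes to -20.4 kcal/mol.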